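`[O:6]=[C:4]([N:7]([C@@H:2]1COc2nc(cn2C1)[N+]([O-])=O)[CH2:5]c1ccc(cc1)OC(F)(F)F)[c:1]1[cH:3]ccc(c1)Cl`

Four neighbours frame the C4-N7 bond. On the carbonyl side, C4 holds O6 and, through C4-C1, a chlorophenyl ring whose carbon C3 carries a hydrogen and sits beside C1. On the amine side, N7 holds C5, a benzyl methylene leading to a phenyl ring with a trifluoromethoxy group at the para position, and C2, a stereocentre in the saturated oxygen-containing ring fused to the nitroimidazole. Here is the whole thing: `[O:6]=[C:4]([N:7]([C@@H:2]1COc2nc(cn2C1)[N+]([O-])=O)[CH2:5]c1ccc(cc1)OC(F)(F)F)[c:1]1[cH:3]ccc(c1)Cl`

The step is a rotation about the bond from carbon to nitrogen in a tertiary amide. In my notes I picture the carbonyl end, with O6 and C1, held still while the nitrogen end, with C2 and C5, swings round C4-N7. The nitro group and the trifluoromethoxy group sit out at opposite ends of the molecule, a long way from that axis. The structures and energies rest on OrbMol v2 (a neural network potential).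

The drawing leaves plenty open, and I want the questions on paper before I read any values. Which of C2 and C5 faces O6 at each end of the path? Halfway round, where do those two carbons go? Does C4-N7 stretch at the top, and by how much? Does N7 stay flat or fold into a pyramid? Do C4-O6 and C4-C1 respond at all? Does the chlorophenyl ring sit still, or does it move with the turn? How much does the whole climb cost, and which end lies lower?

Ends of the path first. In the form it leaves C2 stands on the side of O6, and in the form it reaches C5 does.

Next, the swing itself, read in torsions. At the transition state the dihedral angle O6-C4-N7-C5 comes to 66°; it is about 155° in the form it leaves and about 0° in the form it reaches. At the transition state the torsion O6-C4-N7-C2 comes to -72°; it is about -5° in the form it leaves and about -160° in the form it reaches. At the transition state both groups on N7 lean toward O6, one on each face of the carbonyl plane.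

On to the atoms at the axis. C4-N7 is 1.44 Å at the saddle, against 1.37 Å in the form it leaves and 1.38 Å in the form it reaches. At the transition state the sum of the three bond angles at N7 comes to about 345°; it is 357° in the form it leaves and 357° in the form it reaches.

The carbonyl end gets its turn too. C4-O6 moves from 1.22 Å in the form it leaves to 1.21 Å at the saddle and to 1.22 Å in the form it reaches. In the form it leaves C4-C1 is 1.50 Å, at the transition state 1.49 Å, in the form it reaches 1.50 Å.

Then the chlorophenyl ring. C4-C1 turns as well on the way. The departure from flat about C4-C1 is about 45° in the form it leaves, about 5° at the transition state and about 75° in the form it reaches.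

Energies come last, with the reference written down first. Values are gas-phase electronic energy, measured from the first minimum. The path passes over a saddle point 13.4 kcal/mol above the start. A single initial conformer lies behind the barrier. The second minimum sits 4.2 kcal/mol above the first, which leaves 9.2 kcal/mol for the reverse step. The potential was fitted to ωB97M-V in def2-TZVPD. One caveat about N7 goes at the bottom of the page. Just one of the two paths over the top was followed.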